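What can be read off the drawn structures before any number is asked for? The methylideneamino member is `C=N[C:9](=C)[C:2](=[O:6])[N:5](C)C`, the methyl member `C=[C:9](C)[C:2](=[O:6])[N:5](C)C`. In both, the carbonyl carbon C2 carries the oxygen O6 and the dimethylamino nitrogen N5, and it is bonded to C9, which bears a terminal methylene group. Between reactant and products, N5-C9 forms, C2-C9 breaks and N5-C2 breaks, and carbon monoxide stands beside an enamine, as in `C=N[C:9](=C)[C:2](=[O:6])[N:5](C)C>>[O+:6]#[C-:2].C=N[C:9](=C)[N:5](C)C`. At the transition state the reacting atoms form a ring of three atoms. The one group that varies sits directly on C9, an atom that takes on one bond and gives up another.

What would somebody with the structures alone make of this change? The forecaster pictured N5 as a nucleophile toward C9, and it reasoned that the barrier should respond to how willingly C9 accepts electron density. The forecaster thought the methyl group would offer no means of spreading the developing charge. The forecaster argued that the methylideneamino group could take up that charge and would extend the conjugated framework at the transition state. The forecaster judged the conjugation of that group in the reactant to be the weaker effect. It therefore expected the methylideneamino member to have the lower barrier.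

An energy means nothing until its convention is fixed: barriers are counted from the reactant as the data set optimised it on its own; unless something else is named they are given in electronic energy, in the gas phase, at B3LYP-D3/TZVP. The energies are the RGD1 data set's own, at B3LYP-D3/TZVP; the set assigned each saddle point to its reaction with a trained classifier and reports no path followed from any of them at a DFT level; bond orders and charges are ours, at B3LYP-D3(BJ)/def2-SVP on the data set's geometries. On which member has which barrier, the blind forecast that the methylideneamino member would have the lower barrier holds: the barrier in electronic energy at B3LYP-D3/TZVP in the gas phase (above the reactant as the data set optimised it on its own) for the methylideneamino member, 92.2 kcal/mol, is lower than that for the methyl member, 93.8 kcal/mol. As to the size of the gap: the blind forecast of 3.0 kcal/mol for the gap by which the methylideneamino member would lie below the other, both barriers taken in electronic energy at B3LYP-D3/TZVP in the gas phase (above the reactant as the data set optimised it on its own), came out 1.4 kcal/mol too large, which counts as a hit. Set side by side in the calculation, the barrier in electronic energy at B3LYP-D3/TZVP in the gas phase (above the reactant as the data set optimised it on its own) of the methylideneamino member lies 1.6 kcal/mol below that of the methyl member.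

What must be known next is what each saddle point looks like, and for that a yardstick is needed: the bond orders are of Wiberg's kind, in the IAO basis, at B3LYP-D3(BJ)/def2-SVP on the data set's geometries. The varied group stands on C9. The bond to ask about at once is N5-C9, the new bond to that atom, and here the share of its change in bond order that N5-C9 has made at the transition state of the methyl member, 58%, is larger than that at the transition state of the methylideneamino member, 46%. The other changing bond at C9 is C2-C9, for which the share of its change in bond order that C2-C9 has made at the transition state of the methylideneamino member, 55%, is larger than that at the transition state of the methyl member, 41%. What of the remaining quantities at the saddle point? The computed bond orders say that the two members are about the same in the mean share of their change in bond order that the three forming and breaking bonds have made, the share of its change in bond order that N5-C2 has made and the synchronicity, all at the transition state. On the position of the saddle point, the transition state is central in both members. Where does the step come out in energy? For the two product sides, the reaction energy in electronic energy at B3LYP-D3/TZVP in the gas phase (between the molecules of the two sides, each as the data set optimised it on its own) for the methyl member, 21.0 kcal/mol, is higher than that for the methylideneamino member, 19.4 kcal/mol. Which share at the transition state goes with the barrier in this pair?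

In this pair the lower barrier in electronic energy at B3LYP-D3/TZVP in the gas phase goes with the smaller share of its change in bond order that N5-C9 has made at the transition state.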